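What could the forecaster see, and what was hidden from it? It saw two drawn molecules, `C[C:4](N)=[O:7]` and `C[C:2](C)=[NH:9]`, the product ring `C[C:2]1(C)[NH:9][C:4](C)(N)[O:7]1`, and the list of bonds that change. It saw no energy, no distance and no bond order. To fix the names, partner A is `C[C:4](N)=[O:7]`, which bears C4 and O7, and partner B is `C[C:2](C)=[NH:9]`, which bears C2 and N9. As drawn, two new bonds, C4-N9 and O7-C2, close a ring of four atoms. Each of the two double bonds is drawn as a single bond in the product.

What did the forecaster make of this? The forecaster reasoned that two double bonds joining face to face would be electronically disfavoured. It expected the imine nitrogen to attack the amide carbon as the strongest nucleophile present, and it expected the amide oxygen to swing onto the imine carbon only afterwards. The forecaster thought the amide carbon a reluctant electrophile because its amino group would donate into the carbonyl group. It judged the imine carbon, with its two methyl groups, to be a poor acceptor for the oxygen. From these points a high barrier was expected. The forecaster argued that the small ring should lie above the starting molecules in energy, so the transition state should already look like the ring. The forecaster expected the bond from the nitrogen to be close to its final length there, and it expected the bond from the oxygen to be still long.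

What has to be known to test this? The geometry of the saddle point comes to mind before anything else. The calculation gives C4-N9 at 1.98 Å and O7-C2 at 1.84 Å at the transition state. For scale, the finished ring has a C4-N9 distance of 1.49 Å at the product end of the path and an O7-C2 distance of 1.45 Å. How far has each bond come in terms of bonding? A definition is needed here: bond orders are Wiberg bond orders in the IAO basis and charges are IAO charges. By that yardstick, the bond order of C4-N9 at the transition state, 0.38, and that of O7-C2, 0.41, are about the same. As for the position on the path, on average the two forming bonds stand at 43% of their change in bond order at the transition state.

How high is the saddle point? One convention is needed for that: unless something else is named, an energy here is an electronic energy at B3LYP-D3(BJ)/def2-SVP in the gas phase, and a barrier is counted from the separated molecules. The calculation then gives a barrier of 44.8 kcal/mol in electronic energy above the separated molecules at B3LYP-D3(BJ)/def2-SVP in the gas phase. Where is that energy spent? On bending the two molecules into shape, the electronic distortion energy of partner A at B3LYP-D3(BJ)/def2-SVP in the gas phase, 19.0 kcal/mol, is larger than that of partner B, 13.1 kcal/mol. Between them the calculation finds an electronic interaction energy of 12.8 kcal/mol between the two distorted partners at the transition state at B3LYP-D3(BJ)/def2-SVP in the gas phase.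

Now the verdicts, item by item. On the height: the blind forecast of 44.0 kcal/mol for the barrier in electronic energy above the separated molecules at B3LYP-D3(BJ)/def2-SVP in the gas phase came out 0.8 kcal/mol too low, which counts as a hit. On the nitrogen end of the ring: the blind forecast of 1.65 Å for C4-N9 at the transition state came out 0.33 Å too short. On the oxygen end: the forecast of 2.05 Å for O7-C2 came out 0.21 Å too long. On the place of the saddle point along the path: the blind forecast that the transition state would be late does not hold: the saddle point is central.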